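Student: What happens to the atoms of this sulfenic acid and this alkyne, and what can I take from its barrier for a next step of the same kind?

Tutor: Start with the groups in `C[C:3]#[C:6]C.C[S:4][OH:5]>>C/[CH:3]=[C:6](\C)[S@@:4](C)=[O:5]`: C3 and C6 are the two carbons of the triple bond, and each carries one methyl group, while S4 of the sulfenic acid carries a methyl group and O5, and O5 carries H5. The step drawn here, read from left to right, is a syn addition of a sulfenic acid to an alkyne over five centres, giving the vinyl sulfoxide. The hydrogen H5 passes from oxygen to carbon: O5-H5 breaks and C3-H5 forms. S4 attaches to the other alkyne carbon as C6-S4 forms. In `C/[CH:3]=[C:6](\C)[S@@:4](C)=[O:5]` the two former alkyne carbons are joined by a double bond, C3-C6, and S4 is drawn double-bonded to O5. Gas phase, electronic energies, barriers from the separated molecules; the geometries come from B3LYP-D3(BJ)/def2-SVP. This step's barrier reads 17.9 kcal/mol at M06-2X/def2-TZVP and 17.0 kcal/mol at ωB97M-V/def2-TZVP, a move by -0.9 kcal/mol. Of its class 338 steps are computed alike: for them that move has a median of -0.6 kcal/mol, and eight of ten lie between -1.1 kcal/mol and -0.3 kcal/mol: this step lies inside that span. What to allow for on a next step of this class computed alike: 0.5 kcal/mol around the barrier at M06-2X/def2-TZVP with the class's median added, as in eight of ten or more of these steps. Taken as it is, this step's barrier at M06-2X/def2-TZVP misses the one at ωB97M-V/def2-TZVP by 0.9 kcal/mol; counting the median in, the sum is 17.3 kcal/mol, the distance 0.3 kcal/mol: within the allowance. This step belongs to the 338 steps counted.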